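In the alkene `CC[C:1](C(=O)OC)=[CH2:7]`, C1 carries an ethyl group and a methyl ester group, the ester being attached through its carbonyl carbon, while C7 is a methylene end with two hydrogens. C1 and C7 are joined by the double bond, so both groups of this molecule stand on one alkene carbon. The other molecule, `[CH:6]#[N+:5][NH-:2]`, bears hydrogen alone at its reacting atoms: C6 carries one hydrogen, N2 carries one hydrogen and N5 carries none. C6 is triply bonded to N5, and N5 is singly bonded to N2; N5 has the formal positive charge and N2 the formal negative charge. The two molecules are connected in the reaction `[CH:6]#[N+:5][NH-:2].CC[C:1](C(=O)OC)=[CH2:7]>>CC[C@@:1]1(C(=O)OC)[CH:6]=[N:5][NH:2][CH2:7]1`. As drawn, from left to right, this step is a 1,3-dipolar cycloaddition of a nitrile imine to an alkene.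

Two bonds form in the same step. C6-C1 joins the hydrogen-bearing carbon of the nitrile imine to the alkene carbon that holds the ethyl and ester groups. N2-C7 joins the terminal nitrogen to the methylene end. C1-C7 drops to a single bond, and C6-N5 drops to a double bond. N5-N2 is drawn as a single bond on both sides of the arrow, and the drawn product carries formal charges on neither nitrogen. The product contains a ring of five atoms, running C1, C6, N5, N2, C7 and back to C1, with its one double bond between C6 and N5. In this ring C1 has four carbon neighbours: C6, C7, the first carbon of the ethyl group and the carbonyl carbon of the ester. It is a stereocentre, drawn in one configuration. C6 and N2 each keep their hydrogen, and C7 is now a ring methylene group between C1 and N2. In the calculation the reacting atoms at the saddle point form a ring of five atoms, with the ester carbonyl group s-cis to the reacting C1-C7 double bond. Energies are electronic, at B3LYP-D3(BJ)/def2-SVP in the gas phase, counted from the complex of the two partners; how far a bond has come means the share made of its change in Wiberg bond order between the path's two ends. The step has a barrier of 10.5 kcal/mol and a reaction energy of -51.9 kcal/mol. The saddle point has C6-C1 at 2.38 Å (bond order 0.22) and N2-C7 at 2.27 Å (bond order 0.28). 25%: so far, on the mean, the two forming bonds have come at the saddle point; over 273 steps of the class, computed alike, the median is 23%, and the middle eight tenths run from 19% to 26%: this step lies at the upper edge of that span, within a point of its end. Up to a reaction energy of -56.0 kcal/mol, their median, these steps make up the more downhill half, with saddle points at a median of 22%; the other half at 25%: in this class the bonds have come less far at the saddle points of the more downhill steps; this step is of the less downhill half. Beside two other classes computed alike, from the most downhill on, each with its median reaction energy and the median of how far the bonds have come at its saddle points: this step's own class, 273 steps: -56.0 kcal/mol, 23%; 299 steps of the kind a 1,3-dipolar cycloaddition of a sulfine (a thiocarbonyl oxide) to an alkene: -30.6 kcal/mol, 37%; 508 steps of the kind a [1,5]-sigmatropic hydrogen shift: -3.4 kcal/mol, 49%. In this step's class the bonds have come within 4 points of the class's median in eight of ten or more of the steps: so much to allow for on a next step of the class; less far the more downhill that next step is. At the more reliable ωB97M-V/def2-TZVP the median reaction energy for the 1,3-dipolar cycloaddition of a sulfine to an alkene would be about -27 kcal/mol in place of -30.6 kcal/mol.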